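`O=[C:5](NO)[C:4]1([CH2:8]Sc2ccc(Oc3ccc(Cl)cc3)cc2)[CH2:1][CH2:3][O:7][CH2:6][CH2:2]1`

We start with the rings: a saturated ring that holds O7, and a pair of benzene rings joined through an ether oxygen, with a sulfur and a methylene tying them to the saturated ring at C4.

`O=[C:5](NO)[C:4]1([CH2:8]Sc2ccc(Oc3ccc(Cl)cc3)cc2)[CH2:1][CH2:3][O:7][CH2:6][CH2:2]1`

No bond forms or breaks: this is a tetrahydropyran ring leaving its chair. The moving atoms are C2-C6-O7-C3-C1-C4, and the whole ring takes part in the folding. The source of energies and coordinates is a neural network potential, OrbMol v2. On C4 we see two groups: C5, the carbonyl carbon of a hydroxamic acid, and C8, the methylene that leads through sulfur to the diaryl ether. The drawing leaves us some questions. Which of the bonds C4-C5 and C4-C8 stands axial? Is this chair the lower one? What does the ring become at the far end, and how much pucker does it keep at the top? What does the climb cost?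

C5 on C4 is axial and C8 on C4 is equatorial in the starting chair. Whether this chair is the lower of the two was not computed. The ring sets out as a chair and finishes as a boat-like form. The potential was fitted to ωB97M-V in def2-TZVPD. The ring's puckering amplitude reads 0.56 Å at the transition state, against 0.56 Å in the chair and 0.79 Å in the boat-like form. Barriers count from the starting form, in gas-phase electronic energy. On the board we now mark a saddle point 9.9 kcal/mol above the start. The path was followed from one initial conformer. The step ends 4.7 kcal/mol above its start. The boat-like form then faces a barrier of 5.2 kcal/mol for the way back. The step ends before the inverted chair, which was not computed.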